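`COC(=O)[C:2]1=[C:1](N(C)C(C)=O)[N:8](C)[C:3](=[O:5])[C:4]1=[O:9]`

Which bonds have to be broken and which remade at N8-C3, C3-C4, N8-C1, C2-C1 and C4-C2 in `COC(=O)[C:2]1=[C:1](N(C)C(C)=O)[N:8](C)[C:3](=[O:5])[C:4]1=[O:9]>>COC(=O)[C:2](/[C:1](N(C)C(C)=O)=[N:8]/C)=[C:4]=[O:9].[C-:3]#[O+:5]`?

The step drawn here, read from left to right, is a loss of carbon monoxide from a pyrrole-2,3-dione to an imidoylketene.

What does the reactant hold? Its ring has five atoms: N8, C1, C2, C4 and C3, joined in that sequence and back to N8. C1 and C2 share the carbon-carbon double bond of the ring. C3 and C4 are neighbouring carbonyl carbons, C3 with O5 and C4 with O9. N8 carries a methyl group, C2 carries a methyl ester group, and C1 carries an amide nitrogen that bears a methyl group and an acetyl group.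

What is lost from the ring? C3 is bonded to N8, to C4 and to O5. N8-C3 breaks. C3-C4 breaks. These are the two bonds that break, and both belong to the ring, so the ring opens and C3 leaves with O5 as carbon monoxide. No bond forms between atoms that were unbonded in the reactant.

What becomes of the remaining atoms? C3-O5 rises to a triple bond. N8-C1 rises to a double bond, and N8 is now an imine nitrogen that keeps its methyl group. C2-C1 drops to a single bond. C4-C2 rises to a double bond, and C4, doubly bonded to C2 and to O9, is the ketene carbon. C2 keeps the ester group, and C1 keeps the amide nitrogen.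

Geometries from B3LYP-D3(BJ)/def2-SVP; on them electronic energies in the gas phase, barriers from the reactant at its lowest located minimum. 45.3 kcal/mol at B3LYP/def2-SVP, 44.1 kcal/mol at B3LYP-D3(BJ)/def2-SVP: this step's barrier moves by -1.2 kcal/mol between the two. Of its class 125 steps are computed alike: for them that move has a median of -0.6 kcal/mol, and eight of ten lie between -1.1 kcal/mol and -0.2 kcal/mol: this step lies under the lower end of that span. A next step of this class computed alike: its barrier at B3LYP/def2-SVP plus the class's median, give or take 0.5 kcal/mol, is what to expect at B3LYP-D3(BJ)/def2-SVP: it held in eight of ten or more of these steps. This step's own sum, 44.7 kcal/mol, misses its barrier at B3LYP-D3(BJ)/def2-SVP by 0.6 kcal/mol: more than the allowance; with nothing added the two barriers lie 1.2 kcal/mol apart; this step is one of the 125 steps counted.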